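Both reactions join the aldehyde `CC(C)(C)[CH:9]=[O:5]`, with its tert-butyl group on C9, to a ketene: `C[CH:7]=[C:6]=O` in the methyl member and `O=[C:6]=[CH:7]F` in the fluoro member. The one change is the group on C7, methyl or fluoro, bonded directly to an atom that gains a bond. C7-C9 and C6-O5 are the new bonds. The product is a four-membered lactone.

From the structures one would expect the aldehyde oxygen O5 to attack the central ketene carbon C6, with negative charge collecting on C7. The forecaster reasoned that the group on C7 should be judged by how well it accepts that charge and how low it holds the empty orbital of the ketene. Fluorine was expected to pull electrons inductively, to make C6 a better electrophile and to stabilise charge on C7. Methyl was expected to do the opposite, pushing electron density into the ketene and making C6 less inviting. The forecaster concluded that the fluoro member would have the clearly lower barrier, and it guessed a size for the gap.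

What follows is electronic energy at ωB97M-V/def2-TZVP on geometries from B3LYP-D3(BJ)/def2-SVP in the gas phase wherever nothing else is named, with each barrier counted from the separated molecules. The blind forecast that the fluoro member would have the lower barrier holds: the barrier in electronic energy above the separated molecules at ωB97M-V/def2-TZVP//B3LYP-D3(BJ)/def2-SVP in the gas phase for the fluoro member, 11.0 kcal/mol, is lower than that for the methyl member, 22.3 kcal/mol. As for the size of the difference, the blind forecast of 4.0 kcal/mol for the gap by which the fluoro member would lie below the other, both barriers taken in electronic energy above the separated molecules at ωB97M-V/def2-TZVP//B3LYP-D3(BJ)/def2-SVP in the gas phase, came out 7.3 kcal/mol too small. From the fluoro member to the methyl member, the barrier in electronic energy above the separated molecules at ωB97M-V/def2-TZVP//B3LYP-D3(BJ)/def2-SVP in the gas phase of the methyl member lies 11.3 kcal/mol above that of the fluoro member.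

The transition states come next, and charges are IAO charges and bond orders are Wiberg bond orders in the IAO basis, at B3LYP-D3(BJ)/def2-SVP. One new bond joins the substituted carbon to the aldehyde carbon. The share of its change in bond order that C7-C9 has made at the transition state of the methyl member, 31%, is larger than that at the transition state of the fluoro member, 23%. The other new bond joins the aldehyde oxygen to the central ketene carbon. The share of its change in bond order that C6-O5 has made at the transition state of the methyl member, 50%, is larger than that at the transition state of the fluoro member, 40%. Along the path, the transition state of the fluoro member is early, and the transition state of the methyl member is central.

At the substituted carbon itself, the charge on C7 at the transition state of the fluoro member, -0.05 e, is more positive than that at the transition state of the methyl member, -0.30 e. The neighbouring carbon offers a second contrast: the charge on C6 at the transition state of the fluoro member, 0.41 e, is more negative than that at the transition state of the methyl member, 0.44 e. On the aldehyde side, the two members are about the same in the charge on C9 and the charge on O5, all at the transition state.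

The step ends in the lactone ring, and the reaction energy in electronic energy between the separate, relaxed molecules of the two sides at ωB97M-V/def2-TZVP//B3LYP-D3(BJ)/def2-SVP in the gas phase for the methyl member, -35.0 kcal/mol, is higher than that for the fluoro member, -45.4 kcal/mol. Finally, the barrier in electronic energy above the separated molecules at B3LYP-D3(BJ)/def2-SVP in the gas phase for the methyl member, 18.3 kcal/mol, is higher than that for the fluoro member, 7.2 kcal/mol.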